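Two bonds have to be made in the reaction `C/[N+:4]([CH2-:3])=[CH:9]/C#N.CN(C)C(=O)[CH:6]=[CH2:8]>>CN(C)C(=O)[C@@H:6]1[CH2:3][N:4](C)[C@@H:9](C#N)[CH2:8]1`: C9-C8 and C3-C6. None has to be broken outright, and C8-C6 and N4-C9 drop to single bonds. All of this happens in the same step, with `[CH2-]/[N+](C)=C\C#N` and `C=CC(=O)N(C)C` as the two partners.

What does `[CH2-:3]/[N+:4](C)=[CH:9]\C#N` bring to the new bonds? Its nitrogen, N4, carries a methyl group and the formal plus charge, and it stands between two carbons. C3 is a methylene end with the formal minus charge. C9 carries one hydrogen and the cyano group, and it is drawn with a double bond to N4. The two carbons that take up new bonds are therefore C3 and C9, one on either side of N4.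

And the other partner? In `[CH2:8]=[CH:6]C(=O)N(C)C`, C8 is the terminal methylene and C6 carries one hydrogen and the dimethylamide group. The two are joined by the one alkene of this molecule. The pairing is read off the product: C3 goes to C6, the carbon with the dimethylamide group, and C9 goes to C8, the terminal methylene.

What stands at the end of the step? Walking round the new connections gives C6, C3, N4, C9, C8 and back to C6, so `CN(C)C(=O)[C@H:6]1[CH2:8][C@H:9](C#N)[N:4](C)[CH2:3]1` has a ring of five atoms, four carbons and one nitrogen. N4 keeps its methyl group and bears no formal charge there. C9 keeps the cyano group and C6 keeps the dimethylamide group, and both are drawn as stereocentres. C3 and C8 are the two ring methylene groups.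

What shape does the saddle point between these two ends have? In the calculation it is endo, with the amide carbonyl group s-cis to the C8-C6 double bond. How high is the climb to it?

No structure was relaxed in a solvent: each number there rests on single points at the gas-phase geometries and is set against the gas phase; energies are electronic, at B3LYP-D3(BJ)/def2-SVP, the barrier counted from the complex of the two partners; 0.5 kcal/mol or less counts as about the same.

The calculation finds a barrier of 3.8 kcal/mol in the gas phase for this endo saddle point with its s-cis carbonyl group.

For acetonitrile, the conductor-like model raises the barrier by 0.5 kcal/mol; SMD raises it by 0.6 kcal/mol: the first counts as about the same as in the gas phase.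

For toluene, the conductor-like model raises the barrier by 0.2 kcal/mol; SMD raises it by 0.4 kcal/mol: both count as about the same as in the gas phase.

Between the two solvents in the conductor-like model the barrier differs by 0.3 kcal/mol, which counts as about the same.

By charge is meant the IAO charge.

The labelled atoms are C3, N4 and C9 of `[CH2-:3]/[N+:4](C)=[CH:9]\C#N` and C6 and C8 of `[CH2:8]=[CH:6]C(=O)N(C)C`, where C9-C8 and C3-C6 form, and C8-C6 and N4-C9 drop to single bonds.

Signs aside, the labelled atoms bear 0.16 e less charge at the transition state than at the reactant end of the path.

Of every 100 steps computed alike whose labelled atoms bear over 0.10 e less charge, signs aside, at the transition state, acetonitrile in the conductor-like model lowers the barrier in 31, leaves it about the same in 36 and raises it in 33: this step is one of the 36 with about the same barrier; in SMD acetonitrile raises this step's barrier.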